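Start with what has to be made in `CC(=O)[C:7]#[N+:1][O-:9].C[C:3](C(F)(F)F)=[O:6]>>CC(=O)[C:7]1=[N:1][O:9][C@@:3](C)(C(F)(F)F)[O:6]1`: two new bonds, C7-O6 and O9-C3. No bond breaks outright. O6-C3 drops to a single bond, and C7-N1, drawn triple on the left, is drawn double on the right. The step drawn here, read from left to right, is a 1,3-dipolar cycloaddition of a nitrile oxide to a carbonyl group. Partner A is `CC(=O)[C:7]#[N+:1][O-:9]`, which bears N1, C7 and O9, and partner B is `C[C:3](=[O:6])C(F)(F)F`, which bears C3 and O6. An acetyl group sits on C7, and C3 carries a methyl group and a trifluoromethyl group. The drawn product has a ring of five atoms.

Planning this reaction, I want to know three things: how far the bonds have come at the transition state, which partner gives up electrons, and what the climb costs. Is there an intermediate on the way? The path runs in one stage. The optimised transition state has lengths of 1.97 Å for C7-O6 and 2.09 Å for O9-C3 at the transition state, with a single imaginary frequency of 390i cm-1. Which of the two new bonds has come further there? Before the answer, a word on terms: by bond order is meant the Wiberg bond order in the IAO basis, by charge the IAO charge, at B3LYP-D3(BJ)/def2-SVP. The forming bonds stand at a C7-O6 bond order of 0.31 at the transition state and an O9-C3 bond order of 0.30. At the transition state, O9-C3 and C7-O6 are about equally far along. The bonds already present in the partners show a C7-N1 bond order of 2.09 at the transition state, an O6-C3 bond order of 1.54 and an N1-O9 bond order of 1.37. Where does that place the structure between the two ends? The two forming bonds have made 31% of their change in bond order on average, and this is an early transition state.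

Which way does charge move? Partner A has given up 0.09 e of charge at the transition state, and partner B has taken up 0.09 e of charge at the transition state.

Now the energies. Energies are given in free energy (harmonic, 1 M) at M06-2X/def2-TZVP//B3LYP-D3(BJ)/def2-SVP in the gas phase, unless something else is named, and a barrier is counted from the separated molecules. What does it cost to bend each partner into shape? The electronic distortion energy of partner B at B3LYP-D3(BJ)/def2-SVP in the gas phase, 6.6 kcal/mol, is smaller than that of partner A, 23.9 kcal/mol. Against that stands an electronic interaction energy of -24.3 kcal/mol between the two distorted partners at the transition state at B3LYP-D3(BJ)/def2-SVP in the gas phase. How high is the climb? The calculation gives a 24.8 kcal/mol barrier in free energy (harmonic, 1 M) above the separated molecules at M06-2X/def2-TZVP//B3LYP-D3(BJ)/def2-SVP in the gas phase. Where does the step end? It finishes with a reaction energy in free energy (harmonic, 1 M) between the separate, relaxed molecules of the two sides at M06-2X/def2-TZVP//B3LYP-D3(BJ)/def2-SVP in the gas phase that comes to -25.4 kcal/mol.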